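`CC(=O)[CH:2]=[N+:5]=[N-:8].C/[CH:1]=[N:9]/c1ccccc1`

The ring in which the bonds change holds five atoms: C2, N5 and N8 of `CC(=O)C=[N+]=[N-]`, and C1 and N9 of `C/C=N/c1ccccc1`. Drawn with its labels, the step is `CC(=O)[CH:2]=[N+:5]=[N-:8].C/[CH:1]=[N:9]/c1ccccc1>>CC(=O)[C@H:2]1[N:5]=[N:8][N:9](c2ccccc2)[C@@H:1]1C`. As drawn, from left to right, this step is a 1,3-dipolar cycloaddition of a diazo compound to an imine. Read along the ring, the diazo compound offers a chain of three atoms, C2, N5 and N8, and the imine offers a pair, C1 and N9. C2 carries a hydrogen and the acetyl group; N5 bears the formal positive charge and N8 the formal negative charge. C1 carries a hydrogen and a methyl group, and N9 carries the phenyl group. The two ends of the chain meet the two ends of the pair: C2 is joined to C1 and N8 to N9, so the ring closes. Two bonds form, C2-C1 and N8-N9. In the drawn product the ring runs C2, N5, N8, N9, C1 and back to C2. C2-N5 drops to a single bond, and so does C1-N9. N5-N8 is drawn double on both sides of the arrow, and the formal charges of the diazo group are gone in the product. The methyl group and the acetyl group now stand on neighbouring ring atoms, and the phenyl group on N9 stands next to C1. The drawing leaves open how high the path climbs and where on it the transition state lies. Here the level is B3LYP-D3(BJ)/def2-SVP in the gas phase, energies are told in electronic energy and a barrier is measured from the complex of the two partners, save where something else is named. By bond order is meant the Wiberg bond order in the IAO basis, by charge the IAO charge. The atoms to look at are the two pairs that must join, C2 with C1 and N8 with N9. In the calculation, 1% into the stretch of the path in which the bonds change, the electronic energy at B3LYP-D3(BJ)/def2-SVP in the gas phase stands at 14.8 kcal/mol above the complex of the two partners; C2-C1 is 2.50 Å long (bond order 0.08), N8-N9 is 2.56 Å long (0.04). Where does the transition state lie? The transition state lies at 22% of the stretch of the path in which the bonds change. How high does it stand? The calculation finds a barrier that comes to 27.5 kcal/mol in electronic energy above the complex of the two partners at B3LYP-D3(BJ)/def2-SVP in the gas phase. Beside it stands a barrier that comes to 29.0 kcal/mol in electronic energy above the complex of the two partners at ωB97M-V/def2-TZVP//B3LYP-D3(BJ)/def2-SVP in the gas phase. How far have the two forming bonds come at the transition state? The two forming bonds have made 37% of their change in bond order at the transition state, on average: by that measure (under 40% early, over 60% late) it is early; where it lies on the way, in per cent of the stretch, is another measure. The path runs in one stage. The shape of the transition state is s-trans, the oxygen of the non-reacting carbonyl group on C2 standing on the side of its bond to C2 away from the double bond C2-N5. C2-C1 and N8-N9 are again the bonds to read. 25% into the stretch of the path in which the bonds change, the electronic energy at B3LYP-D3(BJ)/def2-SVP in the gas phase stands at 26.5 kcal/mol above the complex of the two partners; C2-C1 is 1.88 Å long (bond order 0.62), N8-N9 is 2.21 Å long (0.36). At 25% of that stretch the path is not yet at its end: the energy there lies 37.6 kcal/mol above the minimum at the product end of the path. The whole path carries a -11.1 kcal/mol reaction energy in electronic energy between the minima at the two ends of the path at B3LYP-D3(BJ)/def2-SVP in the gas phase.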